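Two bonds to make and one to break, all named by the atom labels of this drawing: `CCC[N:3]=[C:2]=[N:6]C.[O:1]=[CH:7][OH:10]>>CCC/[N:3]=[C:2](/[NH:6]C)[O:1][CH:7]=[O:10]`. The step drawn here, read from left to right, is an addition of a carboxylic acid to a carbodiimide over a ring of six, giving the O-acylisourea.

The left side holds two separate molecules. One is the carbodiimide `CCC[N:3]=[C:2]=[N:6]C`, an open chain whose carbon is C2; N3 bears a propyl group and N6 a methyl group, and neither nitrogen has a hydrogen on it. The other is formic acid, `[O:1]=[CH:7][OH:10]`, whose carbon is C7: O1 is its carbonyl oxygen, O10 is its hydroxyl oxygen, and H10 is the acidic hydrogen on O10. The right side holds one molecule, `CCC/N=C(/NC)OC=O`, which contains every atom of the two on the left and is again an open chain.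

C2-O1 is a new bond, made from the carbonyl oxygen of the acid and the carbodiimide carbon. N6-H10 is the other new bond, and it gives the methyl-bearing nitrogen a hydrogen. O10-H10 breaks, which leaves O10 with C7 as its one partner. As drawn, N6-C2 drops to a single bond. In the acid part the two oxygens trade roles: C7-O10 rises to a double bond and O1-C7 drops to a single bond. O1 now bridges C2 and C7, and the hydrogen on C7 stays where the acid had it.

In this class two molecules become one; geometries, harmonic frequencies and energies are all computed at B3LYP-D3(BJ)/def2-SVP in the gas phase; both reaction energies are differences between the separate, relaxed molecules of the two sides, product side less reactant side; free energies are for ideal gases at 298.15 K, each species at 1 atm; the entropy term of a correction is minus that temperature times the change of entropy, so a loss of entropy gives it a plus sign. This step's reaction energy: -20.2 kcal/mol in electronic energy, -5.1 kcal/mol in free energy; the correction is +15.1 kcal/mol. +13.0 kcal/mol is the entropy term by itself: two freely moving molecules have become one, which trades translation and rotation for vibration; the rest of the correction, +2.1 kcal/mol, is zero-point energy and thermal enthalpy. Whatever the class, over 30,148 computed steps in which two molecules become one, the largest with 28 non-hydrogen atoms, the correction has a median of +18.1 kcal/mol, and four in five lie between +16.0 kcal/mol and +19.8 kcal/mol; without a class to go by, the rule by the count of molecules gives the estimate: the electronic reaction energy plus 18.1 kcal/mol, with a margin of 2.1 kcal/mol. The margin is too narrow for some kinds of joining, though, whose correction is only about 15 kcal/mol. In this class by itself 71 steps are counted: a median correction of +15.3 kcal/mol, with four in five from +14.6 kcal/mol to +16.4 kcal/mol; this step lies inside that range. The class's rule gives a further step's reaction energy in free energy as its electronic reaction energy plus 15.3 kcal/mol, and its margin is 1.1 kcal/mol (how far that range reaches from its median: at least four in five of the counted steps stay within that margin); the two margins come from how far the corrections scatter; the error of the level itself is in neither. For this step the count of molecules alone leads to -2.1 kcal/mol, the calculation to -5.1 kcal/mol: a gap of 3.0 kcal/mol, outside the count's margin of 2.1 kcal/mol. With the class's median instead, -20.2 kcal/mol plus 15.3 kcal/mol makes -4.9 kcal/mol, 0.2 kcal/mol away from the computed -5.1 kcal/mol, inside the class's margin of 1.1 kcal/mol; of the two the class's rule lands nearer.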